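What stays the same in both reactions is the chain and the shift of one hydrogen, written out for the cyclopropyl member as `C/[C:7]([CH3:9])=[CH:5]/[CH:1]=[N:8]/C1CC1>>C[C:7](=[CH2:9])/[CH:5]=[CH:1]\[NH:8]C1CC1`. C1 is doubly bonded to N8 and joined to C5, and C5 is doubly bonded to C7, which bears two methyl groups. One of those methyl carbons is C9. In both reactions H9-C9 breaks and H9-N8 forms, in the same step. C9-C7 rises to a double bond and C5-C1 rises to a double bond, while C7-C5 drops to a single bond and C1-N8 drops to a single bond.

What is changed? Only the group on N8: cyclopropyl in one member, 3-methoxyphenyl in the other, whose reactant is `COc1cccc(/N=C/C=C(C)C)c1`. The change sits directly on a reacting atom: N8 gains the bond to the former H9. How high is the barrier in each member? Does the group touch the bonds to H9, the charge on N8, the end of the step?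

The barrier comes before the rest. For the energies, the level is ωB97M-V/def2-TZVP//B3LYP-D3(BJ)/def2-SVP in the gas phase and the energies are given in electronic energy, unless something else is named; a barrier is counted from the reactant at its lowest located minimum. In the calculation, from the cyclopropyl member to the 3-methoxyphenyl member the barrier in electronic energy above the reactant at its lowest located minimum at ωB97M-V/def2-TZVP//B3LYP-D3(BJ)/def2-SVP in the gas phase goes down by 3.7 kcal/mol, from 32.4 kcal/mol to 28.7 kcal/mol.

What do the two saddle points look like? For this question, by bond order is meant the Wiberg bond order in the IAO basis, by charge the IAO charge, at B3LYP-D3(BJ)/def2-SVP. The bond to ask about is H9-N8, on the changed atom, and then H9-C9, at the other end of the moving hydrogen. How do these two stand against each other in the 3-methoxyphenyl member? H9-C9 and H9-N8 are about equally far along at the transition state of the 3-methoxyphenyl member.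

How do the members compare in overall progress and in the charges on H9 and C9? Side by side, the two members are about the same in the mean share of their change in bond order that the two forming and breaking bonds have made, the charge on H9, the charge on C9 and the synchronicity, all at the transition state.

N8 carries the changed group. What charge sits on it at each saddle point? The charge on N8 at the transition state of the 3-methoxyphenyl member, -0.24 e, is more positive than that at the transition state of the cyclopropyl member, -0.27 e.

Where does the saddle point stand along the path? The transition state is central in both members.

Where does the step end, once the former H9 sits on N8? For the two ends of the step, the calculation finds that the reaction energy in electronic energy between the separate, relaxed molecules of the two sides at ωB97M-V/def2-TZVP//B3LYP-D3(BJ)/def2-SVP in the gas phase for the 3-methoxyphenyl member, 1.7 kcal/mol, is lower than that for the cyclopropyl member, 5.8 kcal/mol.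

How do the two barriers stand at the level of the optimised geometries? Computed there, the barrier in electronic energy above the reactant at its lowest located minimum at B3LYP-D3(BJ)/def2-SVP in the gas phase for the 3-methoxyphenyl member, 24.9 kcal/mol, is lower than that for the cyclopropyl member, 28.6 kcal/mol.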